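In `C[C:2]1=[C:1](N)[NH:9][C:8](=O)C1>>[H]/[N:9]=[C:1](\N)[C:2]1(C)C[C:8]1=O`, C8-C2 has to form and N9-C8 has to break. The steps classed with this one are steps that start from one molecule, taken from two public data sets and computed anew; they share one pattern of bonds with it: a carbon-carbon bond forms, a carbon-nitrogen bond breaks, a carbon-nitrogen single bond becomes a double bond and a carbon-carbon double bond becomes a single bond. The class takes in which changing bonds share an atom and leaves out all else in a structure; in size the members go up to 10 non-hydrogen atoms.

What does the starting molecule hold at the reacting atoms? It is a five-membered ring of C1, C2, a methylene carbon, C8 and N9. C1 and C2 share the ring's double bond; C1 bears an amino group and C2 a methyl group. N9 bears one hydrogen and is the nitrogen of an amide group, with C8 as its carbonyl carbon. The methylene carbon links C8 to C2.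

Which changes does the step make? N9-C8 breaks, and C8-C2 forms between the carbonyl carbon and the ring carbon that bears the methyl group. N9-C1 rises to a double bond, and C1-C2 drops to a single bond.

What do the reacting atoms form at the saddle point? There C1, C2, C8 and N9 form a ring of four atoms.

What is new in the product? It has a three-membered ring of C2, C8 and the methylene carbon, and C8 is the carbonyl carbon of that ring. C2 now bears four carbons. C1 stands outside the ring and bears the amino group and a double bond to N9, and N9 bears one hydrogen and no other group.

The two barriers are taken from the minimum at the reactant end of the path; one level serves throughout, B3LYP-D3(BJ)/def2-SVP, for geometries and harmonic frequencies too; free energies are for an ideal gas at 1 atm, 298.15 K; in this class one molecule passes through the saddle point. The Gibbs free energy of activation is the electronic barrier plus the changes in zero-point energy and thermal enthalpy, plus the entropy term, which is minus the temperature times the change in entropy. This step's barrier is 64.0 kcal/mol in electronic energy and 61.0 kcal/mol in free energy: a correction of -3.0 kcal/mol. One molecule keeps its translation and nearly all its rotation: the entropy term alone comes to -0.7 kcal/mol. -1.7 kcal/mol is the median correction over 194 of the class's steps, and -3.4 kcal/mol to -0.6 kcal/mol holds four in five of them; the step told here lies inside that range. Taking 1.7 kcal/mol off the electronic barrier of each of these steps gave the one in free energy to within 1.7 kcal/mol in at least four cases in five: the margin to keep. Applied here the rule yields 62.3 kcal/mol, the calculation 61.0 kcal/mol; that leaves 1.3 kcal/mol, which is inside the margin.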